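`CC[N+:9](=[CH2:4])[O-:8].C/[N:5]=[CH:2]/CC(F)(F)F`

Which bonds have to be made and broken among C4, C2, N5, O8 and N9? The drawn reaction holds the answer: `CC[N+:9](=[CH2:4])[O-:8].C/[N:5]=[CH:2]/CC(F)(F)F>>CC[N:9]1[CH2:4][C@@H:2](CC(F)(F)F)[N:5](C)[O:8]1`.

As drawn, from left to right, this step is a 1,3-dipolar cycloaddition of a nitrone to an imine. This way round is one of two ways in which these two partners could add; calculation alone does not settle which way such partners take in an experiment.

What are the two partners on the left? The nitrone `CC[N+:9](=[CH2:4])[O-:8]` has its nitrogen N9 bonded to an ethyl group, to O8 by a single bond and to the methylene carbon C4 by a double bond. N9 carries the formal positive charge and O8 the formal negative charge. The imine `C/[N:5]=[CH:2]/CC(F)(F)F` has a methyl group on N5, and N5 is double-bonded to C2, which carries one hydrogen and a trifluoroethyl group.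

What stands on the right? One molecule, `CC[N:9]1[CH2:4][C@@H:2](CC(F)(F)F)[N:5](C)[O:8]1`, a neutral ring of five atoms running N9, C4, C2, N5, O8 and back to N9.

Which bonds are new, and which are gone? C4-C2 forms, joining the methylene end of the nitrone to the imine carbon. O8-N5 forms, joining the nitrone oxygen to the imine nitrogen. C4-N9 drops to a single bond, and C2-N5 drops to a single bond.

What sits at the reacting atoms in the product? C2 is a stereocentre, bonded to hydrogen, C4, N5 and the trifluoroethyl group. N5 has three single bonds, to its methyl group, C2 and O8. O8 stands between two nitrogens, N5 and N9.

All energies are electronic energies in the gas phase; the geometries come from B3LYP-D3(BJ)/def2-SVP and stay the same at both levels; by reaction energy is meant the difference between the separate, relaxed molecules of the two sides.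

For this step the calculation gives a reaction energy of 7.3 kcal/mol at B3LYP/def2-SVP and of 0.8 kcal/mol at B3LYP-D3(BJ)/def2-SVP; that is a shift of -6.5 kcal/mol.

Within the class, over 73 counted steps, the median shift is -7.5 kcal/mol, with eight of ten between -8.5 kcal/mol and -6.2 kcal/mol; this step is not among those counted; it lies inside that span.

Given a further step of the class, its reaction energy at B3LYP/def2-SVP less 7.5 kcal/mol stands for the one at B3LYP-D3(BJ)/def2-SVP; 1.3 kcal/mol is the margin, that span's farthest reach from its median; what the margin covers is the shift's spread among the counted steps, not the error of either level.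

On this step: 7.3 kcal/mol less 7.5 kcal/mol gives -0.2 kcal/mol, against 0.8 kcal/mol at B3LYP-D3(BJ)/def2-SVP; the difference, 1.0 kcal/mol, is inside the margin.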